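Study notes on one reaction in four members, with the 3-chlorophenyl member drawn in full: `Clc1cccc([N:3]=[N+:4]=[N-:2])c1.O=C(C(F)(F)F)[CH:5]=[CH2:9]>>O=C(C(F)(F)F)[C@@H:5]1[N:2]=[N:4][N:3](c2cccc(Cl)c2)[CH2:9]1`.

Bonds to make: N3-C9 and N2-C5. Nothing is drawn as breaking outright, and no atom leaves. N3 is the nitrogen that carries the benzene ring, N4 is the middle of the chain of three nitrogens, and N2 is its open end. In the second reactant, `[CH2:9]=[CH:5]C(=O)C(F)(F)F`, C9 is the methylene end of the double bond and C5 is the carbon bonded to the carbonyl carbon, which in turn bears the trifluoromethyl group. The pairing as drawn is N3 with C9 and N2 with C5, and it is the same pairing in all four members.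

Two drawn double bonds change as well: N3-N4 drops to a single bond, and C9-C5 drops to a single bond. The formal charges drawn on N4 and N2 are gone from the product, `O=C([C@H:5]1[CH2:9][N:3](c2cccc(Cl)c2)[N:4]=[N:2]1)C(F)(F)F`. There, N3, N4, N2, C5 and C9 make up a ring of five atoms, and C5 has four different neighbours: a hydrogen, the carbonyl carbon, N2 and C9. At the transition state of every member the reacting atoms form a ring of five atoms too. Ring size and the atoms that take up the new bonds give no way of sorting the members, then.

What does differ? The second reactant stays the same throughout, and all the variation sits in the group on N3. That group is bonded to N3 directly, through one ring carbon. The 3-chlorophenyl member, `[N-:2]=[N+:4]=[N:3]c1cccc(Cl)c1`, has its chlorine on a ring carbon with one ring carbon between it and the carbon bonded to N3. The 2-chlorophenyl member, `[N-:2]=[N+:4]=[N:3]c1ccccc1Cl`, has its chlorine on the ring carbon directly next to the one bonded to N3. The pentafluorophenyl member, `[N-]=[N+]=Nc1c(F)c(F)c(F)c(F)c1F`, has fluorine on all five of the other ring carbons, both direct neighbours included. The 3-cyanophenyl member, `N#Cc1cccc(N=[N+]=[N-])c1`, has a cyano group in the ring place that chlorine holds in the 3-chlorophenyl member.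

Sorting by the drawing gives overlapping groups. The 3-chlorophenyl and 3-cyanophenyl members share a ring place and differ in the group. The 3-chlorophenyl and 2-chlorophenyl members share the group and differ in the place. The 2-chlorophenyl and pentafluorophenyl members are the two with a halogen directly next to the ring carbon bonded to N3.

Open questions for these notes: how high is the barrier in each member, how far apart do the two chlorophenyl members stand, and which other quantity changes from member to member along with the barrier?

For the energies, here the level is ωB97M-V/def2-TZVP//B3LYP-D3(BJ)/def2-SVP in the gas phase, energies are told in electronic energy and a barrier is measured from the separated molecules, save where something else is named.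

In rising order of the barrier in electronic energy above the separated molecules at ωB97M-V/def2-TZVP//B3LYP-D3(BJ)/def2-SVP in the gas phase: the 2-chlorophenyl member, 11.8 kcal/mol; the pentafluorophenyl member, 13.3 kcal/mol; the 3-chlorophenyl member, 14.5 kcal/mol, and the 3-cyanophenyl member, 15.1 kcal/mol, about the same.

The series spans a range of 3.3 kcal/mol between the lowest and the highest value of the barrier in electronic energy above the separated molecules at ωB97M-V/def2-TZVP//B3LYP-D3(BJ)/def2-SVP in the gas phase in the series.

Next quantity, the reaction energy: does it change from member to member along with the barrier?

In rising order of the reaction energy in electronic energy between the separate, relaxed molecules of the two sides at ωB97M-V/def2-TZVP//B3LYP-D3(BJ)/def2-SVP in the gas phase: the 2-chlorophenyl member, -28.0 kcal/mol, and the 3-cyanophenyl member, -27.1 kcal/mol, and the 3-chlorophenyl member, -27.0 kcal/mol, about the same; the pentafluorophenyl member, -25.7 kcal/mol.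

Now to the transition state. Bond orders are Wiberg bond orders in the IAO basis and charges are IAO charges, at B3LYP-D3(BJ)/def2-SVP.

How far have the two new bonds come there? The transition state is early in all four members. For the two members with chlorine, the two forming bonds have made 36% of their change in bond order on average at the transition state of the 3-chlorophenyl member, and the two forming bonds have made 38% of their change in bond order on average at the transition state of the 2-chlorophenyl member. The two forming bonds have made 37% of their change in bond order on average at the transition state of the pentafluorophenyl member, and the two forming bonds have made 36% of their change in bond order on average at the transition state of the 3-cyanophenyl member.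

What about a single length? Take N2-C5, the new bond at the carbon that carries the carbonyl group. The optimised structures have N2-C5 measuring 2.28 Å at the transition state of the 3-chlorophenyl member and N2-C5 measuring 2.27 Å at the transition state of the 2-chlorophenyl member. Beside these stand N2-C5 measuring 2.25 Å at the transition state of the pentafluorophenyl member and N2-C5 measuring 2.27 Å at the transition state of the 3-cyanophenyl member.

How evenly do the two new bonds change in each member? The calculation finds a synchronicity of 0.82 at the transition state of the 3-chlorophenyl member and a synchronicity of 0.81 at the transition state of the 2-chlorophenyl member. Next to them come a synchronicity of 0.85 at the transition state of the pentafluorophenyl member and a synchronicity of 0.84 at the transition state of the 3-cyanophenyl member.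

One quantity remains, the charge on the two ends of the nitrogen chain, taken one member at a time. The computed structures have N3 with a charge of -0.14 e at the transition state of the 3-chlorophenyl member and N2 with a charge of -0.11 e. Beside that stand N3 with a charge of -0.15 e at the transition state of the 2-chlorophenyl member and N2 with a charge of -0.12 e. Then come N3 with a charge of -0.14 e at the transition state of the pentafluorophenyl member and N2 with a charge of -0.10 e. The remaining pair of values is N3 with a charge of -0.14 e at the transition state of the 3-cyanophenyl member and N2 with a charge of -0.11 e.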